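`C[Si](C)(C)[C@H:9]([CH2:5][CH:4]=[CH2:7])[CH:8]=[CH2:3]>>C[Si](C)(C)/[CH:9]=[CH:8]/[CH2:3][CH2:7][CH:4]=[CH2:5]`

`CC(C)[C@@H:9]([CH2:5][CH:4]=[CH2:7])[CH:8]=[CH2:3]>>CC(C)/[CH:9]=[CH:8]/[CH2:3][CH2:7][CH:4]=[CH2:5]`

The two reactions shown share their class: either one, taken from left to right as drawn, is a Cope rearrangement.

One group differs between the two structures: the trimethylsilyl member has a trimethylsilyl group where the isopropyl member has an isopropyl group. On the left-hand side of each reaction stands one open-chain diene. Its carbon C9 carries that group, one hydrogen, a vinyl arm made of C8 and C3, and an allyl arm made of C5, C4 and C7. On the right-hand side stands an open-chain isomer of that diene. Its chain runs from C9 through C8, C3, C7 and C4 to C5, with a terminal alkene at C4 and C5 and an internal alkene at C9 and C8. The bond changes are the same in both reactions. C7-C3 forms, a new carbon-carbon bond that the left-hand side lacks. C5-C9 breaks. C4-C5 and C9-C8 each rise to a double bond. C7-C4 and C8-C3 each drop to a single bond. In the trimethylsilyl member, silicon is the atom bonded to C9; in the isopropyl member, it is the central carbon of the isopropyl group. On both sides the group sits on C9, itself one of the atoms whose bonds change.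

At neither level is a structure relaxed again: reactants and products stand as optimised at B3LYP-D3(BJ)/def2-SVP; either member's reaction energy is a difference between the reactant and the product, each at its lowest located minimum: right-hand side less left-hand side; lower means further towards the negative; at 1.0 kcal/mol or less apart, two reaction energies are too close to call; what is compared throughout is the electronic reaction energy in the gas phase.

Taken at B3LYP/def2-SVP, the reaction energy is -4.2 kcal/mol in the trimethylsilyl member's case and -5.4 kcal/mol in the isopropyl member's; the difference comes to 1.2 kcal/mol, and the lower value belongs to the isopropyl member.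

The reaction energies at B3LYP-D3(BJ)/def2-SVP are -1.7 kcal/mol (the trimethylsilyl member) and -2.7 kcal/mol (the isopropyl member), 1.0 kcal/mol from each other: no lower member is named.

The difference, the isopropyl member's reaction energy less the trimethylsilyl member's, is itself a reaction energy: that of a formal exchange, the isopropyl member's reaction run forwards and the trimethylsilyl member's run backwards.

Between B3LYP/def2-SVP and B3LYP-D3(BJ)/def2-SVP the shifts in reaction energy are +2.5 kcal/mol for the trimethylsilyl member, +2.7 kcal/mol for the isopropyl member; the difference reads -1.2 kcal/mol at B3LYP/def2-SVP and -1.0 kcal/mol at B3LYP-D3(BJ)/def2-SVP and so changes by 0.2 kcal/mol.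

From 192 reactions of this class 249 pairs were formed and counted: 0.9 kcal/mol is the median size of a difference's change, 1.2 kcal/mol that of a reaction energy's shift; in eight pairs out of ten the change is 1.7 kcal/mol or less; of 201 pairs with a lower member at B3LYP/def2-SVP, that member is still the lower at B3LYP-D3(BJ)/def2-SVP in 160, the other one in 2, and the call is too close in 39; this pair was itself counted.

Given a further pair from this class, the difference at B3LYP/def2-SVP serves as the estimate at B3LYP-D3(BJ)/def2-SVP, to within 1.7 kcal/mol eight times out of ten; in 160 of the 201 ranked pairs the lower member stays the same; one reaction energy alone shifts by 1.2 kcal/mol in the median, more than the 0.9 kcal/mol of a difference but short of double; what is measured is the change of level, not the error of either level.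

The rule, applied to this pair, misses by 0.2 kcal/mol, within the 1.7 kcal/mol allowed; the ranking that can be given at B3LYP/def2-SVP, with the isopropyl member lower, is too close to call at B3LYP-D3(BJ)/def2-SVP.

How often such an estimate holds was counted on some computed cases of the class; for further cases it may hold less often.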